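I look at the drawing first: `CC[C:3]1=[CH:9][CH:5]=[CH:8]C1.CCOC(=O)[C:4]#[CH:2]>>CCOC(=O)[C:4]1=[CH:2][C@H:8]2C[C@:3]1(CC)[CH:9]=[CH:5]2`. An ethyl group sits on C3. C3 is one end of the diene run C3, C9, C5, C8, and C8 is the other end. A methylene links C3 and C8, and that closes a five-membered ring. The ester group sits on C4, and hydrogen sits on C2. C4 and C2 are the two carbons of the triple bond.

Now I read off what must change. Two bonds form: C3-C4 and C8-C2. C9-C5 rises to a double bond. C3-C9 drops to a single bond. C5-C8 drops to a single bond. C4-C2 is triple on the left and double on the right. In the product C3 has four carbon neighbours. I commit to the shape: at the transition state the reacting atoms form a ring of six atoms.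

As drawn, from left to right, this step is a Diels-Alder reaction with an alkyne as the dienophile.

Turning an acyl group about its bond to the alkyne carbon can give more than one saddle point, and only one of them is given here, so its barrier is not shown to be the lowest; in a check of twelve reactions of ester and ketone alkynes (b3lyp-d3bj with def2-svp, three starts each, one group turned) two or three were found, the next about as high as the lowest on ten.

What should the climb cost? The forecaster reasoned that the ring would keep the diene locked in the reactive arrangement. It reasoned that no conformational price would be paid. The forecaster thought the ester group would lower the frontier orbital energy of the alkyne. The forecaster thought the ethyl group would slightly raise that of the diene. It judged the partners to be matched in the normal sense. The forecaster expected the quaternary centre at C3 to add to the barrier.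

What should the step release? The forecaster thought the alkyne pi bond weak next to the new single bonds. It expected a strongly exothermic step. The forecaster expected the bicyclic frame to offset some of that.

Now I need an energy, and I fix the terms: what follows is electronic energy at ωB97M-V/def2-TZVP on geometries from B3LYP-D3(BJ)/def2-SVP in the gas phase, with each barrier counted from the separated molecules, wherever nothing else is named. The calculation places the saddle point at a barrier of 14.9 kcal/mol at ωB97M-V/def2-TZVP//B3LYP-D3(BJ)/def2-SVP in the gas phase, in electronic energy, above the separated molecules. The blind forecast of 22.0 kcal/mol for the barrier in electronic energy above the separated molecules at ωB97M-V/def2-TZVP//B3LYP-D3(BJ)/def2-SVP in the gas phase lies 7.1 kcal/mol over the calculated value.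

That is one number for one saddle point, and I go through the kinds of energy in turn. Zero-point energy is the vibrational energy that a molecule keeps even at absolute zero. With that term I have a barrier of 16.2 kcal/mol at ωB97M-V/def2-TZVP//B3LYP-D3(BJ)/def2-SVP in the gas phase, in electronic energy with zero-point energy, above the separated molecules. Enthalpy is the next kind, with a barrier of 15.8 kcal/mol at ωB97M-V/def2-TZVP//B3LYP-D3(BJ)/def2-SVP in the gas phase, in enthalpy, above the separated molecules. Free energy follows in its harmonic form, and I write down a barrier of 28.7 kcal/mol at ωB97M-V/def2-TZVP//B3LYP-D3(BJ)/def2-SVP in the gas phase, in free energy (harmonic, 1 atm), above the separated molecules. Treating the low modes after Grimme brings a barrier of 29.8 kcal/mol at ωB97M-V/def2-TZVP//B3LYP-D3(BJ)/def2-SVP in the gas phase, in free energy (low modes after Grimme, 1 atm), above the separated molecules.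

The standard state is my next switch. The harmonic form now stands at a barrier of 26.8 kcal/mol at ωB97M-V/def2-TZVP//B3LYP-D3(BJ)/def2-SVP in the gas phase, in free energy (harmonic, 1 M), above the separated molecules. The low modes after Grimme, on that same standard state, bring a barrier of 27.9 kcal/mol at ωB97M-V/def2-TZVP//B3LYP-D3(BJ)/def2-SVP in the gas phase, in free energy (low modes after Grimme, 1 M), above the separated molecules.

So far I have counted from the separated molecules. The two partners also form a complex, and I can start there. Counted from that complex, the saddle point stands at a barrier of 19.6 kcal/mol at ωB97M-V/def2-TZVP//B3LYP-D3(BJ)/def2-SVP in the gas phase, in electronic energy, above the complex of the two partners. From the same zero, free energy shows a barrier of 22.8 kcal/mol at ωB97M-V/def2-TZVP//B3LYP-D3(BJ)/def2-SVP in the gas phase, in free energy (harmonic, 1 M), above the complex of the two partners.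

Where does the step lead?

The step has a reaction energy of -41.5 kcal/mol at ωB97M-V/def2-TZVP//B3LYP-D3(BJ)/def2-SVP in the gas phase, in electronic energy, between the separate, relaxed molecules of the two sides. The path has a reaction energy of -36.0 kcal/mol at ωB97M-V/def2-TZVP//B3LYP-D3(BJ)/def2-SVP in the gas phase, in electronic energy, between the minima at the two ends of the path. It also has a reaction energy of -34.0 kcal/mol at B3LYP-D3(BJ)/def2-SVP in the gas phase, in electronic energy, between the minima at the two ends of the path. On the energy of the whole step, the blind forecast of -38.0 kcal/mol for the reaction energy in electronic energy between the separate, relaxed molecules of the two sides at ωB97M-V/def2-TZVP//B3LYP-D3(BJ)/def2-SVP in the gas phase lies 3.5 kcal/mol over the calculated value.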